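`C[C:3](=[O:5])[N:4](c1cccc([N+](=O)[O-])c1)[SiH3:1]>>C/[C:3]([O:5][SiH3:1])=[N:4]\c1cccc([N+](=O)[O-])c1`

`CC[N:4]([SiH3:1])[C:3](C)=[O:5]>>CC/[N:4]=[C:3](\C)[O:5][SiH3:1]`

As drawn, from left to right, either reaction is a 1,3-shift of a silyl group from nitrogen to oxygen.

The single change between the two structures is the group on N4. The 3-nitrophenyl member carries a benzene ring there, joined to N4 through one ring carbon, with a nitro group at the meta position to that carbon. The ethyl member carries an ethyl group, joined to N4 through its methylene carbon. This group stands directly on a reacting atom: N4 holds the bond to silicon that breaks. In the 3-nitrophenyl member, the nitro group lies further off, out on the ring.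

Everything else is common to both reactants. Each is an amide of acetic acid: C3 bears a methyl group, is double-bonded to the oxygen O5 and is singly bonded to N4, and N4 also bears the silyl group, whose silicon is Si1. In both reactions, Si1-O5 forms and Si1-N4 breaks. N4-C3 rises to a double bond, and C3-O5 drops to a single bond. In each product, O5 links C3 to the silyl group, and N4 has the varied group as its only substituent besides C3.

The kind of energy and the medium stay the same throughout: electronic energy, in the gas phase; two barriers that lie 1.0 kcal/mol or less apart count as too close to call; a barrier means, for both members, the height above the reactant at its lowest located minimum; the energies at both levels rest on the geometries optimised at B3LYP-D3(BJ)/def2-SVP.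

At B3LYP-D3(BJ)/def2-SVP, the 3-nitrophenyl member has a barrier of 11.5 kcal/mol and the ethyl member one of 13.6 kcal/mol, a gap of 2.1 kcal/mol with the 3-nitrophenyl member as the lower.

For the 3-nitrophenyl member the barrier at ωB97M-V/def2-TZVP is 10.1 kcal/mol, for the ethyl member it is 11.3 kcal/mol; between the two lies a gap of 1.2 kcal/mol, the 3-nitrophenyl member being the lower.

The barriers move by -1.4 kcal/mol for the 3-nitrophenyl member and by -2.3 kcal/mol for the ethyl member between B3LYP-D3(BJ)/def2-SVP and ωB97M-V/def2-TZVP; the gap between the two, counted as the ethyl member's barrier less the 3-nitrophenyl member's, changes from +2.1 kcal/mol to +1.2 kcal/mol, by 0.9 kcal/mol.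

With 244 pairs of 171 reactions of this class counted, a barrier's move has a median size of 2.1 kcal/mol, a gap's move one of 0.4 kcal/mol, and eight of ten gaps move by no more than 0.8 kcal/mol; counted over the 162 pairs whose gap is called at B3LYP-D3(BJ)/def2-SVP: the same order at ωB97M-V/def2-TZVP in 134, the other order in none, too close to call in 28; this pair is one of those counted.

Turning to a further pair of the class, carry the gap over from B3LYP-D3(BJ)/def2-SVP to ωB97M-V/def2-TZVP unchanged and allow 0.8 kcal/mol, which covers eight cases of ten; against a gap's 0.4 kcal/mol, a barrier's own median move is 2.1 kcal/mol: twice as much or more; none of these numbers says how accurate either level is.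

For this pair the gap's move is 0.9 kcal/mol: beyond the 0.8 kcal/mol that covers eight cases of ten; the order of the two holds, with the 3-nitrophenyl member the lower at B3LYP-D3(BJ)/def2-SVP as at ωB97M-V/def2-TZVP.

How often such an estimate holds was counted on some computed cases of the class; for further cases it may hold less often.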